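`C[N+:3]([B-:6](F)(F)[CH2:4][C:7](c1ccncc1)=[CH2:9])=[CH2:5]`

The ring of atoms in which the bonds change has six members, C5, N3, B6, C4, C7 and C9, and the reaction runs `C[N+:3]([B-:6](F)(F)[CH2:4][C:7](c1ccncc1)=[CH2:9])=[CH2:5]>>C[N:3]([B:6](F)F)[CH2:5][CH2:9][C:7](c1ccncc1)=[CH2:4]`. As drawn, from left to right, this step is a transfer of the allyl group from boron to the imine carbon within the adduct of an allylborane with an imine, over a ring of six, giving an aminoborane. In the reactant, N3 bears a formal positive charge and B6 a formal negative one, and the two atoms are bonded to each other. N3 also carries a methyl group and the double bond to C5. B6 holds two fluorines and C4, and C4 is joined to C7, which carries the pyridine ring and the double bond to C9. The open ends of this chain, C9 and C5, are the atoms that must meet. Reading across the arrow, C9-C5 forms and C4-B6 breaks. C7-C4 rises to a double bond, C9-C7 drops to a single bond, and N3-C5 drops to a single bond. The formal charges are gone in the product, where B6 and N3 each have three bonds. At the saddle point the six ring atoms lie roughly as in the boat form of cyclohexane.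

How high does that saddle point stand above the reactant, and how far does the figure move with the kind of energy, the level of theory and the medium? The setting, unless another is named: electronic energy, ωB97M-V/def2-TZVP//B3LYP-D3(BJ)/def2-SVP, the gas phase, with a barrier measured from the reactant at its lowest located minimum. The step has a barrier of 17.5 kcal/mol above the reactant at its lowest located minimum, in electronic energy at ωB97M-V/def2-TZVP//B3LYP-D3(BJ)/def2-SVP in the gas phase. Zero-point energy is the first term to enter, and the step then has a barrier of 17.5 kcal/mol above the reactant at its lowest located minimum, in electronic energy with zero-point energy at ωB97M-V/def2-TZVP//B3LYP-D3(BJ)/def2-SVP in the gas phase. The enthalpy of activation is the enthalpy of the saddle point minus that of the reactant, with vibrational, rotational and translational energy included. The next entry is a barrier of 16.8 kcal/mol above the reactant at its lowest located minimum, in enthalpy at ωB97M-V/def2-TZVP//B3LYP-D3(BJ)/def2-SVP in the gas phase. Free energy brings a barrier of 18.7 kcal/mol above the reactant at its lowest located minimum, in free energy (harmonic, 1 atm) at ωB97M-V/def2-TZVP//B3LYP-D3(BJ)/def2-SVP in the gas phase. The treatment of low modes brings a barrier of 18.3 kcal/mol above the reactant at its lowest located minimum, in free energy (low modes after Grimme, 1 atm) at ωB97M-V/def2-TZVP//B3LYP-D3(BJ)/def2-SVP in the gas phase. The standard state enters with a barrier of 18.7 kcal/mol above the reactant at its lowest located minimum, in free energy (harmonic, 1 M) at ωB97M-V/def2-TZVP//B3LYP-D3(BJ)/def2-SVP in the gas phase and a barrier of 18.3 kcal/mol above the reactant at its lowest located minimum, in free energy (low modes after Grimme, 1 M) at ωB97M-V/def2-TZVP//B3LYP-D3(BJ)/def2-SVP in the gas phase.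

The level of theory is the next variable, and the geometries stay fixed. Keeping the structures of the saddle point and of the minima on both sides as B3LYP-D3(BJ)/def2-SVP gave them, the barrier in electronic energy above the reactant at its lowest located minimum in the gas phase is 13.1 kcal/mol at B3LYP-D3(BJ)/def2-SVP, 16.4 kcal/mol at M06-2X/def2-TZVP, 11.5 kcal/mol at PBE0-D3(BJ)/def2-SVP, 11.9 kcal/mol at PBE0-D3(BJ)/def2-TZVP and 17.5 kcal/mol at ωB97M-V/def2-TZVP. Each of the other levels can be set against the level of the geometry. For the first, going from B3LYP-D3(BJ)/def2-SVP to M06-2X/def2-TZVP//B3LYP-D3(BJ)/def2-SVP, in electronic energy in the gas phase, raises the barrier, counted from the reactant at its lowest located minimum, by 3.3 kcal/mol. For the second, going from B3LYP-D3(BJ)/def2-SVP to PBE0-D3(BJ)/def2-SVP//B3LYP-D3(BJ)/def2-SVP, in electronic energy in the gas phase, lowers the barrier, counted from the reactant at its lowest located minimum, by 1.6 kcal/mol. For the third, going from B3LYP-D3(BJ)/def2-SVP to PBE0-D3(BJ)/def2-TZVP//B3LYP-D3(BJ)/def2-SVP, in electronic energy in the gas phase, lowers the barrier, counted from the reactant at its lowest located minimum, by 1.2 kcal/mol.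

The medium comes last, with two solvents, each in two continuum models. Going from the gas phase to a conductor-like polarizable continuum model of toluene at B3LYP-D3(BJ)/def2-SVP, in electronic energy, raises the barrier, counted from the reactant at its lowest located minimum, by 1.7 kcal/mol, while going from the gas phase to the SMD (solvation model based on density) continuum model of toluene at B3LYP-D3(BJ)/def2-SVP, in electronic energy, raises the barrier, counted from the reactant at its lowest located minimum, by 1.5 kcal/mol. Going from the gas phase to a conductor-like polarizable continuum model of acetonitrile at B3LYP-D3(BJ)/def2-SVP, in electronic energy, raises the barrier, counted from the reactant at its lowest located minimum, by 2.9 kcal/mol, while going from the gas phase to the SMD (solvation model based on density) continuum model of acetonitrile at B3LYP-D3(BJ)/def2-SVP, in electronic energy, raises the barrier, counted from the reactant at its lowest located minimum, by 3.2 kcal/mol.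

The step ends with a -22.1 kcal/mol reaction energy between the minima at the two ends of the path, in electronic energy at B3LYP-D3(BJ)/def2-SVP in the gas phase. The path closes with a -22.6 kcal/mol reaction energy between the minima at the two ends of the path, in electronic energy at ωB97M-V/def2-TZVP//B3LYP-D3(BJ)/def2-SVP in the gas phase.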